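You start from the groups drawn around the reacting atoms, and here is the whole labelled step: `C[S@@:4](=O)[O:2][CH2:3][C:8](c1cccc(F)c1)=[CH2:9]>>C[S@:4](=O)([CH2:9][C:8](c1cccc(F)c1)=[CH2:3])=[O:2]`. The step drawn here, read from left to right, is a [2,3] rearrangement of an allyl sulfinate to an allyl sulfone.

What sits on S4 in the reactant? A methyl group, an unlabelled oxo oxygen and O2, the singly bound oxygen of the sulfinate ester. O2 is joined to the methylene carbon C3, and C3 to C8. What does C8 carry? A phenyl ring with fluorine in the meta position, and a double bond to C9, a terminal methylene carbon. And the product? It is a sulfone: S4 is bound to a methyl group, two oxo oxygens and an allyl chain, and the fluorophenyl ring stands on the central carbon of that chain, C8. Which bonds are new, and which are gone? C9-S4 forms, and C3-O2 breaks. In the drawing, C8-C3 rises to a double bond, C9-C8 drops to a single bond, and O2-S4 rises to a double bond. Where do the two methylene carbons end up? C3, bound to oxygen on the left, is the terminal methylene on the right, and C9, terminal on the left, is the methylene bound to sulfur on the right.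

Both levels are run on one set of geometries, from B3LYP-D3(BJ)/def2-SVP; a reaction energy is the difference between the reactant and the product, each at its lowest located minimum; the energies are electronic, in the gas phase. This step's reaction energy reads 3.8 kcal/mol at B3LYP-D3(BJ)/def2-SVP and -10.9 kcal/mol at B3LYP-D3(BJ)/def2-TZVP, a shift of -14.7 kcal/mol; the two levels give the reaction energy opposite signs. For this class (97 counted steps), shifts run from -15.4 kcal/mol to -13.2 kcal/mol in eight cases of ten, with a median of -14.5 kcal/mol; among those counted, this step lies inside that span. On a further step of the class, the class's rule gives that step's reaction energy at B3LYP-D3(BJ)/def2-TZVP as the one at B3LYP-D3(BJ)/def2-SVP less 14.5 kcal/mol, with a margin of 1.3 kcal/mol (how far that span reaches from its median); the margin tells how well the one level can stand in for the other in this class, not how accurate either is. On this step: 3.8 kcal/mol less 14.5 kcal/mol gives -10.7 kcal/mol; the value computed at B3LYP-D3(BJ)/def2-TZVP is -10.9 kcal/mol, 0.2 kcal/mol away, inside the margin.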